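`F[C:5](=[CH2:3])[CH:4]=[O:8].C1CO[CH:9]=[CH:6]C1`

Which bonds have to be made and broken when C3 meets C9 and O8 meets C6, and how high is the barrier?

Let us take it from the reaction as drawn: `F[C:5](=[CH2:3])[CH:4]=[O:8].C1CO[CH:9]=[CH:6]C1>>F[C:5]1=[CH:4][O:8][C@H:6]2CCCO[C@H:9]2[CH2:3]1`. The step drawn here, read from left to right, is a hetero-Diels-Alder reaction of a heterodiene with an alkene.

The two bonds to make are C3-C9 and O8-C6. Look at the open-chain molecule for the atoms that carry them. C3 is a methylene end, doubly bonded to C5. C5 bears the fluorine and a single bond to C4. C4 bears one hydrogen and is doubly bonded to O8. These four atoms, C3, C5, C4 and O8, are the heterodiene, with a carbon at one end and an oxygen at the other. The alkene is a six-membered ring holding one oxygen. Its double bond joins C9 and C6; C9 is bonded to the ring oxygen and C6 to a ring methylene. As C3-C9 and O8-C6 form, C3-C5, C4-O8 and C9-C6 each drop to a single bond, and C5-C4 rises to a double bond. The transition state is endo, and at the saddle point the reacting atoms form a ring of six atoms. The product holds a new six-membered ring, fused to the old ring along C9-C6, with O8 now an ether oxygen between C4 and C6. C6 and C9 are new stereocentres, each bearing one hydrogen.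

The two barriers told here count from the separated molecules; in this class two molecules meet at the saddle point; all at B3LYP-D3(BJ)/def2-SVP, geometries and harmonic frequencies too, as ideal gases at 298.15 K and 1 atm each. From electronic to Gibbs free energy a barrier adds three changes: zero-point energy, thermal enthalpy, and entropy times minus the temperature. This step's barrier is 23.6 kcal/mol in electronic energy and 37.7 kcal/mol in free energy: a correction of +14.1 kcal/mol. Two molecules become one unit at the saddle point, so free motion turns into vibration: the entropy term alone comes to +13.5 kcal/mol. 153 of this class's steps give a median correction of +14.6 kcal/mol; their middle four fifths span +13.8 kcal/mol to +15.5 kcal/mol; the step told here lies inside that range. To estimate a further step of this class, add 14.6 kcal/mol to its electronic barrier and expect to be within 0.9 kcal/mol, as for at least four in five counted steps. Applied here the rule yields 38.2 kcal/mol, the calculation 37.7 kcal/mol; that leaves 0.5 kcal/mol, which is inside the margin. On the same geometries the more reliable ωB97M-V/def2-TZVP gives this step an electronic barrier of 31.5 kcal/mol.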